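`C[C@H]1[C@H](C=O)[C@@H:8]2[CH:6]=[CH:2][C@H:9]1[C:4](=O)[O:5]2>>O=[C:4]=[O:5].C[C@H]1[C@H](C=O)[CH:8]=[CH:6][CH:2]=[CH:9]1`

`C[C@@H]1[C@@H](C)[C@H:8]2[CH:6]=[CH:2][C@@H:9]1[C:4](=O)[O:5]2>>O=[C:4]=[O:5].C[C@@H]1[C@@H](C)[CH:8]=[CH:6][CH:2]=[CH:9]1`

The pair shown is made of two reactions of a single class: each time, from left to right as drawn, a retro-Diels-Alder loss of carbon dioxide from the bicyclic adduct of a 2-pyrone and an alkene.

The formyl member carries a formyl group on the ring carbon bonded to C8, and the methyl member carries a methyl group on that same carbon. On the left-hand side of each reaction stands one bicyclic adduct, in which the bridgeheads C8 and C9 are linked by three two-atom bridges: C6 and C2 with their double bond, C4 and O5 as the ester bridge, and the two substituted ring carbons. On the right-hand side stand two molecules: carbon dioxide, made up of C4, O5 and the carbonyl oxygen of the adduct, and a six-membered carbon ring with two double bonds. In both members, C9-C4 and C8-O5 are gone. C9-C2, C6-C8 and O5-C4 each rise to a double bond, and C2-C6 drops to a single bond. The changed group stands on no atom whose bonds change. On each side its ring carbon is next to C8, which on the right-hand side is an end of the C6-C8 double bond.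

One definition serves both members: right-hand side less left-hand side, taken between the separate, relaxed molecules of the two sides; only the level changes; the reaction energies stay electronic and in the gas phase; reactants and products keep the structures optimised at B3LYP-D3(BJ)/def2-SVP, at whichever level their energy is computed; two reaction energies within 1.0 kcal/mol of each other are too close to call; otherwise the more negative one is named as the lower.

Taken at B3LYP-D3(BJ)/def2-SVP, the reaction energy is -3.4 kcal/mol in the formyl member's case and -2.0 kcal/mol in the methyl member's, so that the formyl member lies 1.4 kcal/mol lower.

At B3LYP-D3(BJ)/def2-TZVP the reaction energy of the formyl member is -9.7 kcal/mol and that of the methyl member -8.3 kcal/mol; the formyl member's reaction energy is the lower of the two, by 1.4 kcal/mol.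

Run the methyl member's reaction forwards and the formyl member's backwards, on paper: the energy of that exchange is the methyl member's reaction energy less the formyl member's.

On going from B3LYP-D3(BJ)/def2-SVP to B3LYP-D3(BJ)/def2-TZVP the reaction energy of the formyl member shifts by -6.3 kcal/mol, the one of the methyl member by -6.3 kcal/mol: the difference stays at +1.4 kcal/mol, the same to the tenth.

For this class the count runs over 115 pairs, which draw on 117 reactions: one reaction energy shifts by 6.5 kcal/mol and a pair's difference by 0.2 kcal/mol (median sizes); in eight pairs out of ten the difference changes by 0.5 kcal/mol at most; 53 pairs can be ranked at B3LYP-D3(BJ)/def2-SVP, and at B3LYP-D3(BJ)/def2-TZVP the ranking is unchanged in 50, reversed in none and lost, as too close, in 3; this pair was itself counted for the class.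

For a pair of the class that was not counted, the difference at B3LYP-D3(BJ)/def2-SVP is kept as the estimate at B3LYP-D3(BJ)/def2-TZVP, with 0.5 kcal/mol either way covering eight cases out of ten; the lower member stays the lower in 50 of 53 pairs that can be ranked; single reaction energies are shifted at least twice as much, 6.5 kcal/mol against 0.2 kcal/mol in the median; agreement between the two settings is counted; the accuracy of either level is a separate matter.

The rule holds exactly here: the difference is the same to the tenth at both settings; at B3LYP-D3(BJ)/def2-SVP as at B3LYP-D3(BJ)/def2-TZVP, the lower reaction energy belongs to the formyl member.

How often such an estimate holds was counted on some computed cases of the class; for further cases it may hold less often.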